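The question is which bonds change in `O=[C:8]1[CH2:3]/[C:5](=C\Cc2ccccc2)[O:1]1>>O=[C:8]=[O:1].C(Cc1ccccc1)=[C:5]=[CH2:3]`, and what stands at the atoms that carry those changes. In the reactant, `O=[C:8]1[CH2:3]/[C:5](=C\Cc2ccccc2)[O:1]1`, C8 bears a carbonyl oxygen, C3 is a methylene carbon with two hydrogens, and C5 bears an exocyclic double bond to a carbon that carries a benzyl group. As drawn, from left to right, this step is a loss of carbon dioxide from a 4-alkylidene beta-lactone to an allene. The ring of the reactant has four atoms: C8, C3, C5 and O1. O1 is the ring oxygen, and it links C8 to C5 as the oxygen of a cyclic ester. Two bonds of this ring break: C3-C8 and O1-C5. These two bonds join the atoms of one product to the atoms of the other. The product side holds two separate molecules. One is `O=[C:8]=[O:1]`, carbon dioxide, built from C8, O1 and the carbonyl oxygen of the reactant; in it C8-O1 rises to a double bond. The other is `[CH2:3]=[C:5]=CCc1ccccc1`, the allene, with C3 as its methylene end and C5 as its central carbon; in it C3-C5 rises to a double bond. The benzyl group stands on the far end of the allene. No pair of atoms that was apart in the reactant is bonded in the products: both new double bonds arise between atoms that a single bond already joined.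

Energies, geometries and harmonic frequencies alike come from B3LYP-D3(BJ)/def2-SVP, gas phase; throughout this class one molecule becomes two; the two reaction energies told here are taken between the separate, relaxed molecules of the two sides, as the product side's energy less the reactant side's. The electronic reaction energy of this step, 0.9 kcal/mol, becomes -2.4 kcal/mol with zero-point energy: the correction amounts to -3.3 kcal/mol. The correction is a change in zero-point energy, the energy that every vibration keeps even at absolute zero: where one molecule splits, some of its vibrations turn into translation and rotation of the two parts, which takes from the product side's zero-point energy. For the 8,144 computed steps of whatever class in which one molecule becomes two, the largest with 24 non-hydrogen atoms, the correction has a median of -3.8 kcal/mol, and four in five lie between -5.0 kcal/mol and -2.4 kcal/mol; without a class to go by, the estimate is the electronic reaction energy less 3.8 kcal/mol, give or take 1.4 kcal/mol. For the 60 steps counted in this class alone the correction has a median of -3.1 kcal/mol and spans -3.3 kcal/mol to -2.9 kcal/mol in four cases of five; the step told here stands at the lower end of that range. With the class known, take 3.1 kcal/mol off a further step's electronic reaction energy to get the one with zero-point energy, with a margin of 0.2 kcal/mol, that range's farthest reach from its median; neither margin says how accurate a reaction energy is at this level: each measures the spread of the correction. Here the rule by the count of molecules yields -2.9 kcal/mol and the calculation -2.4 kcal/mol: a gap of 0.5 kcal/mol, inside that rule's margin of 1.4 kcal/mol. Worked with the class's median, 0.9 kcal/mol less 3.1 kcal/mol comes to -2.2 kcal/mol, 0.2 kcal/mol from the computed -2.4 kcal/mol, inside the class's margin of 0.2 kcal/mol; of the two the class's rule lands nearer.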